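Two bonds form in `[H]/[N:6]=[CH:8]/OC.C[CH2:5][CH2:1][OH:3]>>[O:3]=[CH2:1].CO[CH:8]([NH2:6])[CH2:5]C`, C5-C8 and H3-N6, and two break, C1-C5 and O3-H3. Along the alcohol `C[CH2:5][CH2:1][OH:3]`, the chain runs from the methyl carbon through C5 and C1 to O3, which carries H3. In the other molecule, `[H]/[N:6]=[CH:8]/OC`, C8 bears the methoxy group and is doubly bonded to N6. On the product side, C1 and O3 have become `[CH2:1]=[O:3]`, and in `C[CH2:5][CH:8]([NH2:6])OC` C5 is bonded to C8, with the former H3 on N6. C1-O3 rises to a double bond, and C8-N6 drops to a single bond. The step thus carries an ethyl group from C1 to C8 and a hydrogen from O3 to N6.

At the saddle point, the reacting atoms form a ring of six atoms. This saddle point and the minima on both sides were optimised at B3LYP-D3(BJ)/def2-SVP in the gas phase, and every other level named here is a single point on those geometries. How high is the barrier at the level of the geometry? What separates the two sides of the reaction? What does each further level give for this same saddle point, and by how much does its barrier differ?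

Barriers are counted from the separated molecules; unless something else is named they are given in electronic energy, in the gas phase, at B3LYP-D3(BJ)/def2-SVP. For the saddle point, the optimisation level gives a 60.4 kcal/mol barrier in electronic energy above the separated molecules at B3LYP-D3(BJ)/def2-SVP in the gas phase. The two sides of the step are separated by a reaction energy in electronic energy between the separate, relaxed molecules of the two sides at B3LYP-D3(BJ)/def2-SVP in the gas phase that comes to 5.8 kcal/mol.

The first single point assigns the saddle point a 68.3 kcal/mol barrier in electronic energy above the separated molecules at B3LYP/def2-SVP//B3LYP-D3(BJ)/def2-SVP in the gas phase. For the two sides, the calculation has a reaction energy in electronic energy between the separate, relaxed molecules of the two sides at B3LYP/def2-SVP//B3LYP-D3(BJ)/def2-SVP in the gas phase that comes to 7.0 kcal/mol. Set against B3LYP-D3(BJ)/def2-SVP, B3LYP/def2-SVP//B3LYP-D3(BJ)/def2-SVP raises the barrier, counted from the separated molecules, by 7.9 kcal/mol, both in electronic energy in the gas phase.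

The remaining two levels share a basis set, which differs from the one used so far, and each brings a functional of its own. Taken in turn, the first of them gives the saddle point a 71.1 kcal/mol barrier in electronic energy above the separated molecules at M06-2X/def2-TZVP//B3LYP-D3(BJ)/def2-SVP in the gas phase. Between the two sides lies a reaction energy in electronic energy between the separate, relaxed molecules of the two sides at M06-2X/def2-TZVP//B3LYP-D3(BJ)/def2-SVP in the gas phase that comes to 8.3 kcal/mol. Set against B3LYP-D3(BJ)/def2-SVP, M06-2X/def2-TZVP//B3LYP-D3(BJ)/def2-SVP raises the barrier, counted from the separated molecules, by 10.7 kcal/mol, both in electronic energy in the gas phase.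

The last single point assigns the same structures a 71.5 kcal/mol barrier in electronic energy above the separated molecules at ωB97M-V/def2-TZVP//B3LYP-D3(BJ)/def2-SVP in the gas phase. The two sides of the step then have a reaction energy in electronic energy between the separate, relaxed molecules of the two sides at ωB97M-V/def2-TZVP//B3LYP-D3(BJ)/def2-SVP in the gas phase that comes to 6.8 kcal/mol. Set against B3LYP-D3(BJ)/def2-SVP, ωB97M-V/def2-TZVP//B3LYP-D3(BJ)/def2-SVP raises the barrier, counted from the separated molecules, by 11.1 kcal/mol, both in electronic energy in the gas phase.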